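The bonds to be made and broken are read from `OC[CH:8]([NH2:4])[CH2:2]O.[O:1]=[CH2:6]>>[H]/[N:4]=[CH:8]/CO.O[CH2:2][CH2:6][OH:1]`: C2-C6 and O1-H4 are to form, and C2-C8 and H4-N4 are to break. What changes in this step is this: a carbon-carbon bond forms, a hydrogen-oxygen bond forms, a carbon-carbon bond breaks, a hydrogen-nitrogen bond breaks, a carbon-nitrogen single bond becomes a double bond and a carbon-oxygen double bond becomes a single bond; the class of this step holds steps that start from two molecules, taken from a public data set and computed anew, that share one pattern of such changes with it. Membership goes by the changing bonds and by which of them share an atom, not by what else the molecules bear; the largest member has 10 non-hydrogen atoms. One starting molecule is an amino diol, a three-carbon chain with a hydroxyl group on each end carbon and an amino group on the middle carbon. C8 is that middle carbon: it bears N4, one hydrogen, C2 and a hydroxymethyl group. C2 is one of the end carbons and carries two hydrogens and a hydroxyl group. N4 carries H4 and one further hydrogen. The other starting molecule is formaldehyde, with two hydrogens on C6 and a double bond from C6 to O1. In this one step C8-N4 rises to a double bond and C6-O1 drops to a single bond. At the saddle point the reacting atoms form a ring of six atoms. Two molecules come out. One is an imine: N4 now bears one hydrogen and a double bond to C8, and C8 bears one hydrogen and the hydroxymethyl group. The other is ethylene glycol, whose new C2-C6 bond joins two carbons that each carry a hydroxyl group, with the former H4 now on O1. Gas phase, electronic energies, barriers from the separated molecules; the geometries come from B3LYP-D3(BJ)/def2-SVP. This step's barrier reads 62.4 kcal/mol at B3LYP-D3(BJ)/def2-SVP and 73.4 kcal/mol at ωB97M-V/def2-TZVP, a move by +11.0 kcal/mol. Of its class 98 steps are computed alike: for them that move has a median of +10.1 kcal/mol, and eight of ten lie between +8.2 kcal/mol and +12.1 kcal/mol: this step lies inside that span. For a next step of this class computed alike, add the class's median to its barrier at B3LYP-D3(BJ)/def2-SVP and allow 2.0 kcal/mol either way for the barrier at ωB97M-V/def2-TZVP: the sum lay that near in eight of ten or more of the steps counted. With nothing added this step's barriers at B3LYP-D3(BJ)/def2-SVP and at ωB97M-V/def2-TZVP lie 11.0 kcal/mol apart; the class's median added gives a sum of 72.5 kcal/mol, 0.9 kcal/mol away: within the allowance. This step belongs to the 98 steps counted.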